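A: Take `C[Se@:5](=[O:2])[C:4]1(c2ccco2)CC[CH2:6]1>>C[Se:5][OH:2].c1coc([C:4]2=[CH:6]CC2)c1`. The forecaster reasoned at first sight that O2 would reach over to pull H6 off C6 as C4-Se5 broke. The forecaster pictured the double bond between C4 and C6 appearing in that same motion. In the drawing, Se5-O2 also drops from a double to a single bond.

B: The step drawn here, read from left to right, is a selenoxide syn elimination. How high should the barrier be, going by the structures alone?

A: C4 is a tertiary carbon that carries the furan ring. The forecaster reasoned that its bond to selenium should already be weak. The forecaster expected the new double bond to conjugate with the furan and to lower the barrier in that way.

B: And what would push the other way?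

A: Besides the furan, the molecule holds a four-membered carbon ring. The forecaster reasoned that a double bond inside that ring would cost energy and raise the barrier somewhat. It concluded that the two effects should roughly cancel.

B: And the look of the transition state, from the same structures?

A: The forecaster thought of O2 as a good proton acceptor and of the carbon-selenium bond as weak. H6 should then sit roughly evenly shared between C6 and O2, with H6-C6 stretched and H6-O2 partly formed. The forecaster guessed a length for each of those two bonds. That picture would put the transition state in the central region.

B: Now to the calculation. Where does H6 sit on the carbon side?

A: The optimised structures have H6-C6 at 1.10 Å at the reactant end of the path and H6-C6 at 1.27 Å at the transition state. The forecast of 1.33 Å for H6-C6 turned out 0.06 Å too long, which counts as a hit.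

B: And on the oxygen side?

A: Here the calculation holds H6-O2 at 0.98 Å at the product end of the path and H6-O2 at 1.35 Å at the transition state. The forecast of 1.28 Å for H6-O2 turned out 0.07 Å too short, which counts as a hit.

B: The bond to selenium is the third one. How long does it get?

A: The path carries C4-Se5 at 2.05 Å at the reactant end of the path and C4-Se5 at 2.69 Å at the transition state. The dihedral across C6 and C4 is an angle H6-C6-C4-Se5 of -3° at the transition state.

B: How high is the climb, then?

A: The level is PBE0-D3(BJ)/def2-TZVP//B3LYP-D3(BJ)/def2-SVP in the gas phase, the energies are given in electronic energy and a barrier is counted from the minimum at the reactant end of the path, unless something else is named. In the calculation the step faces a barrier that comes to 20.6 kcal/mol above the minimum at the reactant end of the path, in electronic energy at PBE0-D3(BJ)/def2-TZVP//B3LYP-D3(BJ)/def2-SVP in the gas phase. The blind forecast of 20.0 kcal/mol for the barrier in electronic energy above the minimum at the reactant end of the path at PBE0-D3(BJ)/def2-TZVP//B3LYP-D3(BJ)/def2-SVP in the gas phase turned out 0.6 kcal/mol too low, which counts as a hit.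

B: What separates the two ends of the path?

A: Those ends are separated by a reaction energy of 0.8 kcal/mol between the minima at the two ends of the path, in electronic energy at PBE0-D3(BJ)/def2-TZVP//B3LYP-D3(BJ)/def2-SVP in the gas phase.

B: How far have the bonds come at the saddle point?

A: Bond orders are Wiberg bond orders in the IAO basis and charges are IAO charges, at B3LYP-D3(BJ)/def2-SVP. The saddle point carries H6-C6 with a bond order of 0.55 at the transition state, H6-O2 with a bond order of 0.35 and C4-Se5 with a bond order of 0.30. The bond order of C4-Se5 at the transition state, 0.30, is smaller than that of H6-C6, 0.55. Alongside them stand C6-C4 with a bond order of 1.24 at the transition state and Se5-O2 with a bond order of 1.08.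

B: Do the charges move as well?

A: On selenium the calculation has a charge of 1.07 e on Se5 at the reactant end of the path and a charge of 0.65 e on Se5 at the transition state. On O2 the two values are a charge of -0.87 e on O2 at the reactant end of the path and a charge of -0.71 e on O2 at the transition state. C4 shows a charge of -0.12 e on C4 at the reactant end of the path and a charge of 0.02 e on C4 at the transition state.

B: And the progress of each bond, as a share of its whole change?

A: H6-C6 stands at 43% of its change in bond order, H6-O2 stands at 41% of its change in bond order, and C4-Se5 stands at 61% of its change in bond order. On average the three forming and breaking bonds stand at 48% of their change in bond order. Along the path H6-C6 and H6-O2 change together, and at the transition state, H6-C6 and H6-O2 are about equally far along. Along the path the bonds change in one stage. The step has a synchronicity of 0.87 at the transition state.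

B: Where does the transition state stand on the path, then?

A: The blind forecast that the transition state would be central holds: the transition state is central.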